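Bonds to make and break, reading `C1C[N+:9]([O-:7])=[CH:8]C1.FC(F)(F)[N:4]=[CH2:5]>>FC(F)(F)[N:4]1[O:7][N:9]2CCC[C@H:8]2[CH2:5]1` from left to right: C8-C5 and O7-N4 form, while C8-N9 and C5-N4 each drop to a single bond.

The step drawn here, read from left to right, is a 1,3-dipolar cycloaddition of a nitrone to an imine. This way round is one of two ways in which these two partners could add; calculation alone does not settle which way such partners take in an experiment.

Notes on the left-hand partner: it is a five-membered ring of N9, C8 and three methylene carbons. N9 carries the formal positive charge and bears O7, which carries the formal negative charge. N9 is double-bonded to C8, and C8 has one hydrogen. The other partner is an open-chain molecule: C5 is a methylene end, double-bonded to N4, and N4 bears the trifluoromethyl group.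

The product has a new five-membered ring of N4, O7, N9, C8 and C5, sharing N9 and C8 with the original ring. Both formal charges are gone. C8 is now a stereocentre bearing its hydrogen and C5, C5 is a ring methylene, and N4 bears O7, C5 and the trifluoromethyl group.

Both barriers are electronic energies in the gas phase, counted from the separated molecules, on geometries from B3LYP-D3(BJ)/def2-SVP. 7.9 kcal/mol at B3LYP-D3(BJ)/def2-SVP, 14.9 kcal/mol at B3LYP-D3(BJ)/def2-TZVP: this step's barrier moves by +7.0 kcal/mol between the two. In its class 65 steps are computed alike, median move +5.2 kcal/mol; eight of ten are found in the span from +4.1 kcal/mol to +6.7 kcal/mol: this step lies over the upper end of that span. For a next step computed alike expect the barrier at B3LYP-D3(BJ)/def2-TZVP within 1.5 kcal/mol of its barrier at B3LYP-D3(BJ)/def2-SVP plus the class's median: it held in eight of ten or more of these steps. Left as they are, this step's two barriers are 7.0 kcal/mol apart; with the median added the sum reads 13.1 kcal/mol and misses by 1.8 kcal/mol: outside the allowance. This step is not among the 65 steps counted.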